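`CCO[C:3]1=[C:4](OC)[C@H:5]2CC[C@@H:8]1[C:6]2=[O:1]>>CCO[C:3]1=[CH:8]CC[CH:5]=[C:4]1OC.[C-:6]#[O+:1]`

`CC[C:3]1=[C:4](OC)[C@H:5]2CC[C@@H:8]1[C:6]2=[O:1]>>CC[C:3]1=[CH:8]CC[CH:5]=[C:4]1OC.[C-:6]#[O+:1]`

Read from left to right, both reactions drawn here are of one class: each is a cheletropic loss of carbon monoxide from a cyclic ketone to a diene.

The ethoxy member and the ethyl member share one bicyclic skeleton and one methoxy group, which sits on C4. A six-membered carbon ring holds a double bond between C3 and C4, and two methylene units link the bridgehead atoms C5 and C8 on the opposite side. The carbonyl carbon C6 spans C5 and C8 as a one-atom bridge and carries O1 by a double bond. In both reactions C5-C6 and C8-C6 break, and no new bond forms. C6 departs with O1 as carbon monoxide, and C6-O1 rises to a triple bond. In the remaining six-membered ring, C5-C4 rises to a double bond, C3-C8 rises to a double bond, and C4-C3 drops to a single bond. The one group that is changed stands on C3: an ethoxy group, joined through its oxygen, in the ethoxy member, and an ethyl group, joined through a methylene carbon, in the ethyl member. C3 is an end of neither breaking bond; it is bonded directly to C8, which is an end of C8-C6. Besides carbon monoxide, the ethoxy member gives a six-membered ring diene with ethoxy on C3 and methoxy on C4, and the ethyl member gives one with ethyl on C3 and methoxy on C4.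

At 1.0 kcal/mol or less a gap counts as too close to call; the barriers are given in electronic energy, all of them at B3LYP-D3(BJ)/def2-SVP; for either member a barrier is the height above the reactant at its lowest located minimum; one set of geometries, from the gas phase, serves both media.

The ethoxy member's barrier stands at 35.2 kcal/mol and the ethyl member's at 33.4 kcal/mol in the gas phase; the gap is 1.8 kcal/mol, and the lower barrier is the ethyl member's.

In a conductor-like polarizable continuum model of toluene the calculation gives 35.3 kcal/mol for the ethoxy member and 34.6 kcal/mol for the ethyl member; at 0.7 kcal/mol apart the two are too close to call.

With the change of medium the ethoxy member's barrier moves by +0.1 kcal/mol and the ethyl member's by +1.2 kcal/mol; the gap, the ethyl member's barrier less the ethoxy member's, goes from -1.8 kcal/mol to -0.7 kcal/mol: a move of 1.1 kcal/mol.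

With 320 pairs of 264 reactions of this class counted, a barrier's move has a median size of 1.1 kcal/mol, a gap's move one of 0.1 kcal/mol, and eight of ten gaps move by no more than 0.3 kcal/mol; among the 131 pairs with a called gap in the gas phase the order is the same in the conductor-like model of toluene for 122, the other way round for none and too close to call for 9; this pair is one of those counted.

When a further pair of the class is taken up, the gap in the gas phase carries over to the conductor-like model of toluene as it is, within 0.3 kcal/mol in eight cases of ten; the barriers themselves move at least twice as far: 1.1 kcal/mol in the median against 0.1 kcal/mol; these numbers are on the change of medium alone, not on how true the continuum model is.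

Here the gap moves by 1.1 kcal/mol, which is beyond the allowance of 0.3 kcal/mol; the order of the two is called in the gas phase and too close to call in the conductor-like model of toluene.

How often such an estimate holds was counted on some computed cases of the class; for further cases it may hold less often.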